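`O=[C:9]=[C:7](F)F.CC(C)(C)[C:6]#[CH:5]`

A synthetic chemist looks at the substituents first, so start with what sits where. The ketene carbon C7 carries two fluorines, and its neighbour C9 carries the oxygen. On the alkyne, C6 carries a tert-butyl group and C5 carries one hydrogen. Drawn out, the step is `O=[C:9]=[C:7](F)F.CC(C)(C)[C:6]#[CH:5]>>CC(C)(C)[C:6]1=[CH:5][C:9](=O)[C:7]1(F)F`. As drawn, from left to right, this step is a [2+2] cycloaddition of a ketene with an alkyne to a cyclobutenone.

Two bonds form, C7-C6 and C9-C5. C7-C9 drops to a single bond, and C5-C6 drops to a double bond. The ring as drawn has four carbons. The tert-butyl group stays on C6, the two fluorines stay on C7, and the oxygen stays on C9.

From these structures the forecaster reasoned that C9 would be the electrophilic site. It reasoned that C5 would be the richer nucleophilic end of the alkyne, and that the tert-butyl group would stabilise positive character building on C6. The forecaster thought the two fluorines would pull C7 back from bonding until late. C9-C5 should change before C7-C6. The forecaster pictured two stages through one transition state. C7-C6 would then close in a second stage past the transition state. The forecaster judged that the transition state would be central. It reasoned that an alkyne should be less reactive toward a ketene than an alkene, and that the fluorines and the alkyne's substituent would make up for that.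

Now the calculation, followed along the path from the reactant end. The level is B3LYP-D3(BJ)/def2-SVP in the gas phase and the energies are given in electronic energy, unless something else is named; a barrier is counted from the complex of the two partners. The bond orders are of Wiberg's kind, in the IAO basis.

Where does the transition state lie? The transition state lies at 17% of the stretch of the path in which the bonds change. The climb to it comes out as a barrier in electronic energy above the complex of the two partners at ωB97M-V/def2-TZVP//B3LYP-D3(BJ)/def2-SVP in the gas phase that comes to 7.8 kcal/mol. Beside that stands a barrier in electronic energy above the complex of the two partners at B3LYP-D3(BJ)/def2-SVP in the gas phase that comes to 5.4 kcal/mol. The blind forecast of 22.0 kcal/mol for the barrier in electronic energy above the complex of the two partners at B3LYP-D3(BJ)/def2-SVP in the gas phase came out 16.6 kcal/mol too high. On its position: the blind forecast that the transition state would be central does not hold: the two forming bonds have made 20% of their change in bond order at the transition state, on average: by that measure (under 40% early, over 60% late) it is early; where it lies on the way, in per cent of the stretch, is another measure.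

Do the two bonds change together or one after the other? The blind forecast that C9-C5 would change before C7-C6 along the path holds: along the path C7-C6 lags behind C9-C5. Bond by bond, C9-C5 reaches half of its change at 22% of the stretch of the path in which the bonds change, and C7-C6 reaches half of its change at 63% of that stretch.

The two bonds to look at now are C9-C5 and C7-C6. 26% into the stretch of the path in which the bonds change, the electronic energy at B3LYP-D3(BJ)/def2-SVP in the gas phase stands at 3.3 kcal/mol above the complex of the two partners; C7-C6 is 2.76 Å long (bond order 0.18), C9-C5 is 1.68 Å long (0.64). C7-C6 is the bond to watch from here on. 75% into that stretch the energy stands at -16.7 kcal/mol; C7-C6 is 2.06 Å long (bond order 0.63), C9-C5 is 1.50 Å long (0.95).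

At 75% of that stretch the path is not yet at its end: the energy there lies 54.1 kcal/mol above the minimum at the product end of the path. The step has a reaction energy in electronic energy between the minima at the two ends of the path at B3LYP-D3(BJ)/def2-SVP in the gas phase that comes to -70.8 kcal/mol.

And the shape of the path as a whole? The blind forecast that the path would run in two stages holds: the path runs in two stages through a single transition state, with no minimum between them.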